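`CS[C:7](=[S:9])[O:4][CH2:3][CH2:8]C(C)(C)C`

Two bonds have to break and one has to form in this step: C3-O4 breaks, H8-C8 breaks, and H8-S9 forms. The reactant `CS[C:7](=[S:9])[O:4][CH2:3][CH2:8]C(C)(C)C` carries a thiocarbonyl sulfur, S9, on the carbon C7, and C7 is joined through the oxygen O4 to the methylene carbon C3. The neighbour of C3 is C8, which bears the tert-butyl group and the hydrogen H8. When H8 passes to S9 and the oxygen O4 departs from C3, the molecule divides into two fragments, `CS[C:7]([SH:9])=[O:4]` and `CC(C)(C)[CH:8]=[CH2:3]`. In the drawn structures C8-C3 rises to a double bond in the alkene fragment. O4-C7 rises to a double bond in the sulfur-containing fragment, while C7-S9 drops to a single bond. At the saddle point the reacting atoms form a ring of six atoms, made up of H8, C8, C3, O4, C7 and S9.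

The saddle point and the minima on both sides were optimised at B3LYP-D3(BJ)/def2-SVP in the gas phase; every other level discussed below is a single point on those geometries. What remains open is a matter of numbers. How high is the barrier at the level of the geometries? What does each of the other levels give for it? By how much does each of them displace the barrier?

A convention is needed at this point: unless something else is named, an energy here is an electronic energy at B3LYP-D3(BJ)/def2-SVP in the gas phase, and a barrier is counted from the reactant at its lowest located minimum. For the barrier, the calculation gives the following account: the barrier in electronic energy above the reactant at its lowest located minimum in the gas phase, always with the saddle point and the minima on both sides as optimised at B3LYP-D3(BJ)/def2-SVP, comes to 39.9 kcal/mol at B3LYP-D3(BJ)/def2-SVP, 40.3 kcal/mol at B3LYP/def2-SVP, 48.9 kcal/mol at M06-2X/def2-SVP, 42.5 kcal/mol at PBE0-D3(BJ)/def2-SVP and 43.9 kcal/mol at ωB97X-D/def2-TZVP.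

The reaction energies form a separate series. At the level of the geometries the calculation gives a reaction energy in electronic energy between the separate, relaxed molecules of the two sides at B3LYP-D3(BJ)/def2-SVP in the gas phase that comes to 16.5 kcal/mol. With the dispersion term left out, it gives a reaction energy in electronic energy between the separate, relaxed molecules of the two sides at B3LYP/def2-SVP//B3LYP-D3(BJ)/def2-SVP in the gas phase that comes to 9.3 kcal/mol. The next level in the series yields a reaction energy in electronic energy between the separate, relaxed molecules of the two sides at M06-2X/def2-SVP//B3LYP-D3(BJ)/def2-SVP in the gas phase that comes to 19.3 kcal/mol. Then comes a reaction energy in electronic energy between the separate, relaxed molecules of the two sides at PBE0-D3(BJ)/def2-SVP//B3LYP-D3(BJ)/def2-SVP in the gas phase that comes to 20.4 kcal/mol. The series closes with a reaction energy in electronic energy between the separate, relaxed molecules of the two sides at ωB97X-D/def2-TZVP//B3LYP-D3(BJ)/def2-SVP in the gas phase that comes to 12.2 kcal/mol.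

There remain the displacements of the barrier against the level of the geometries, taken in the same order of levels. According to the calculation, in electronic energy in the gas phase, the change from B3LYP-D3(BJ)/def2-SVP to B3LYP/def2-SVP//B3LYP-D3(BJ)/def2-SVP moves the barrier, counted from the reactant at its lowest located minimum, by 0.4 kcal/mol, which counts as about the same. For the next level the calculation shows that in electronic energy in the gas phase, the change from B3LYP-D3(BJ)/def2-SVP to M06-2X/def2-SVP//B3LYP-D3(BJ)/def2-SVP raises the barrier, counted from the reactant at its lowest located minimum, by 9.0 kcal/mol. Continuing along the series, in electronic energy in the gas phase, the change from B3LYP-D3(BJ)/def2-SVP to PBE0-D3(BJ)/def2-SVP//B3LYP-D3(BJ)/def2-SVP raises the barrier, counted from the reactant at its lowest located minimum, by 2.6 kcal/mol. These statements concern this one saddle point and these levels alone, and they carry no judgement on which value is the right one. Finally, the calculation shows that in electronic energy in the gas phase, the change from B3LYP-D3(BJ)/def2-SVP to ωB97X-D/def2-TZVP//B3LYP-D3(BJ)/def2-SVP raises the barrier, counted from the reactant at its lowest located minimum, by 4.0 kcal/mol.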